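What lay before the forecaster were the structures, the bonds that change, the level, the medium and the question asked; the calculation's numbers stayed out of view. The step as drawn is `CC(C)(C)[C:11]1=[CH:9][C@:4]2(C(F)(F)F)[C:1](=O)[O:10][C@H:6]1[CH:8]=[CH:7]2>>O=[C:1]=[O:10].CC(C)(C)[c:11]1[cH:6][cH:8][cH:7][c:4](C(F)(F)F)[cH:9]1`.

As drawn, from left to right, this step is a retro-Diels-Alder loss of carbon dioxide from the bicyclic adduct of a 2-pyrone and an alkyne.

The drawing can be read atom by atom. A six-membered carbocycle runs through C11, C9, C4, C7, C8 and C6. A bridge of C1 and O10 spans C4 and C6, and C1 carries the carbonyl oxygen. C4 bears the trifluoromethyl group, and C11 bears the tert-butyl group. Two bonds break as drawn, C4-C1 and C6-O10. C1 and O10 leave as carbon dioxide, and the six ring carbons remain as a benzene ring. Structures of this kind give the connectivity at both ends of the step. The height of the barrier and the shape of the saddle point have to be reasoned toward.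

The forecaster reasoned that carbon dioxide and a new benzene ring would make the step strongly downhill. It reasoned that the transition state should therefore sit early on the path. The forecaster judged that C4-C1 should be the more advanced of the two breaking bonds, since the trifluoromethyl group on C4 should help to accept partial negative charge as the fragment begins to leave. The forecaster argued that C6-O10 would lag until the carbon end had loosened. The forecaster expected the C4-C1 distance at the transition state to be clearly longer than the C6-O10 distance. The forecaster expected the new ring to lower the barrier of the step.

The geometry offers the natural place to begin the comparison. The optimised reactant has a C4-C1 distance of 1.56 Å at the reactant end of the path and a C6-O10 distance of 1.46 Å. The saddle point then has a C4-C1 distance of 1.79 Å at the transition state. The forecast of 2.20 Å for C4-C1 was 0.41 Å too long. For the carbon-oxygen bond, the same structure has a C6-O10 distance of 1.92 Å. The forecast of 1.95 Å for C6-O10 was 0.03 Å too long, which counts as a hit.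

Distances alone leave open how far each bond has changed, and bond orders address that question. By bond order is meant the Wiberg bond order in the IAO basis, by charge the IAO charge, at B3LYP-D3(BJ)/def2-SVP. The saddle point carries C4-C1 with a bond order of 0.61 at the transition state and C6-O10 with a bond order of 0.45. C4-C1 stands at 31% of its change in bond order, and C6-O10 stands at 50% of its change in bond order. C6-O10 is further along than C4-C1 at the transition state. The blind forecast that C4-C1 would be the more advanced and the longer of the two breaking bonds does not hold. In the departing fragment the calculation has O10-C1 with a bond order of 1.41 at the transition state. The two bonds drawn double in the ring appear as C7-C8 with a bond order of 1.71 and C9-C11 with a bond order of 1.69. The path has a single stage. On average the two breaking bonds stand at 40% of their change in bond order at the transition state. The blind forecast that the transition state would be early does not hold: the transition state is central.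

What remains is the height of the climb. Barriers are counted from the minimum at the reactant end of the path; unless something else is named they are given in electronic energy, in the gas phase, at ωB97M-V/def2-TZVP//B3LYP-D3(BJ)/def2-SVP. For the step as a whole the calculation gives a reaction energy of -47.0 kcal/mol in electronic energy between the minima at the two ends of the path at ωB97M-V/def2-TZVP//B3LYP-D3(BJ)/def2-SVP in the gas phase. In the calculation, on the geometries optimised at B3LYP-D3(BJ)/def2-SVP, the saddle point's and those of the minima on both sides, the barrier in electronic energy above the minimum at the reactant end of the path in the gas phase comes to 15.3 kcal/mol at B3LYP-D3(BJ)/def2-SVP, 14.9 kcal/mol at B3LYP/6-31G(d), 20.8 kcal/mol at M06-2X/def2-TZVP, 19.0 kcal/mol at ωB97X-D/6-311+G(d,p) and 20.4 kcal/mol at ωB97M-V/def2-TZVP. The blind forecast of 25.0 kcal/mol for the barrier in electronic energy above the minimum at the reactant end of the path at ωB97M-V/def2-TZVP//B3LYP-D3(BJ)/def2-SVP in the gas phase was 4.6 kcal/mol too high.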